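`[OH+]=C([CH:8]=[CH2:4])/[CH:3]=[CH:2]/F`

C4-C2 is the one new bond: it joins the methylene end of the vinyl arm to the fluorine-bearing carbon of the other arm. C4-C8 drops to a single bond and C3-C2 drops to a single bond in the same step, the bond from the carbonyl carbon to C3 rises to a double bond, the carbon-oxygen bond drops to a single bond, and nothing breaks outright. Writing the reactant out keeps the atoms straight: `[OH+]=C([CH:8]=[CH2:4])/[CH:3]=[CH:2]/F`. Its positive charge is drawn on the oxygen of the protonated carbonyl group, and C8 and C3 are the two carbons attached to the carbonyl carbon. The product, `OC1=[CH:3][C@H:2](F)[CH2:4][CH+:8]1`, carries its formal charge on C8 and a hydroxyl group on the old carbonyl carbon. As drawn, that product is a five-membered ring.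

The saddle point and the minima on both sides were optimised at B3LYP-D3(BJ)/def2-SVP; every other level in these notes is a single point on those geometries. Two things to pin down for later. How high is the barrier at the geometry's own level, and what reaction energy goes with it? How far do those numbers differ from level to level?

For these notes, the level is B3LYP-D3(BJ)/def2-SVP in the gas phase and the energies are given in electronic energy, unless something else is named; a barrier is counted from the reactant at its lowest located minimum. Starting from the open cation, the step has a 24.0 kcal/mol barrier in electronic energy above the reactant at its lowest located minimum at B3LYP-D3(BJ)/def2-SVP in the gas phase. Its two sides are separated by a reaction energy of 12.7 kcal/mol in electronic energy between the separate, relaxed molecules of the two sides at B3LYP-D3(BJ)/def2-SVP in the gas phase.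

Next comes B3LYP/6-31G(d), as a single point on those geometries. The calculation there yields a 23.6 kcal/mol barrier in electronic energy above the reactant at its lowest located minimum at B3LYP/6-31G(d)//B3LYP-D3(BJ)/def2-SVP in the gas phase. For the two sides, the entry is a reaction energy of 12.6 kcal/mol in electronic energy between the separate, relaxed molecules of the two sides at B3LYP/6-31G(d)//B3LYP-D3(BJ)/def2-SVP in the gas phase. In electronic energy in the gas phase, the change from B3LYP-D3(BJ)/def2-SVP to B3LYP/6-31G(d)//B3LYP-D3(BJ)/def2-SVP moves the barrier, counted from the reactant at its lowest located minimum, by 0.3 kcal/mol, which counts as about the same.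

One level remains, again as a single point on those geometries. Here the step comes out with a 23.2 kcal/mol barrier in electronic energy above the reactant at its lowest located minimum at ωB97X-D/def2-SVP//B3LYP-D3(BJ)/def2-SVP in the gas phase. The two sides now stand at a reaction energy of 9.2 kcal/mol in electronic energy between the separate, relaxed molecules of the two sides at ωB97X-D/def2-SVP//B3LYP-D3(BJ)/def2-SVP in the gas phase. In electronic energy in the gas phase, the change from B3LYP-D3(BJ)/def2-SVP to ωB97X-D/def2-SVP//B3LYP-D3(BJ)/def2-SVP moves the barrier, counted from the reactant at its lowest located minimum, by 0.8 kcal/mol, which counts as about the same.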